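Start with the ring of five atoms in which the bonds change, and read it off the reaction as drawn: `[CH:8]#[N+:7][NH-:9].C1CC([CH:2]=[CH2:6])C1>>C1CC([C@@H:2]2[CH:8]=[N:7][NH:9][CH2:6]2)C1`. As drawn, from left to right, this step is a 1,3-dipolar cycloaddition of a nitrile imine to an alkene. On the left you have two molecules. What is `[CH:8]#[N+:7][NH-:9]`? It is a chain of three atoms, C8, N7 and N9, with a positive formal charge on N7 and a negative one on N9; C8 and N9 each carry one hydrogen. And `[CH2:6]=[CH:2]C1CCC1`? It is an alkene whose double bond is C2-C6: C2 carries one hydrogen and a cyclobutane ring, and C6 is a methylene end. On the right you have one molecule, `[CH:8]1=[N:7][NH:9][CH2:6][C@@H:2]1C1CCC1`, with a five-membered ring. Which bonds are new? C8-C2 forms at one end of the chain, and N9-C6 forms at the other. Which bonds are gone? None breaks: C2-C6 drops to a single bond, and C8-N7, drawn triple on the left, is drawn double on the right. You will find no formal charges on N7 and N9 in the product, and C2 is drawn there as a stereocentre. The two reaction energies told here are taken between the separate, relaxed molecules of the two sides, as the product side's energy less the reactant side's; the geometries, the harmonic frequencies and the energies all come from one level, B3LYP-D3(BJ)/def2-SVP in the gas phase; in this class two molecules become one; free energies are for ideal gases at 298.15 K, each species at 1 atm. For this step the calculation gives a reaction energy of -62.1 kcal/mol in electronic energy and of -43.4 kcal/mol in free energy: its correction is +18.7 kcal/mol. Two molecules end as one, so free motion has turned into vibration: the entropy term alone comes to +14.0 kcal/mol; beside the entropy term stands +4.7 kcal/mol of zero-point energy and thermal enthalpy. Across all classes, over 22,021 computed steps in which two molecules become one (none larger than 28 non-hydrogen atoms), around a median of +18.1 kcal/mol, four in five of the corrections lie from +16.1 kcal/mol to +19.7 kcal/mol; where no class is known, add 18.1 kcal/mol to the electronic reaction energy and keep a margin of 2.0 kcal/mol. That margin comes from the classes counted, most of them cycloadditions, and does not hold for every class: many steps that join two molecules add only about 15 kcal/mol. For the 324 steps counted in this class alone the correction has a median of +19.0 kcal/mol and spans +18.1 kcal/mol to +20.4 kcal/mol in four cases of five; the step told here stands inside that range. To estimate the reaction energy in free energy of a further step of this class, add 19.0 kcal/mol to its electronic reaction energy and allow 1.4 kcal/mol, that range's farthest reach from its median; the two margins come from how far the corrections scatter; the error of the level itself is in neither. For this step the count of molecules alone leads to -44.0 kcal/mol, the calculation to -43.4 kcal/mol: a gap of 0.6 kcal/mol, inside the count's margin of 2.0 kcal/mol. The class's rule yields -62.1 kcal/mol plus 19.0 kcal/mol, that is -43.1 kcal/mol, and leaves 0.3 kcal/mol to the computed -43.4 kcal/mol: inside the class's margin of 1.4 kcal/mol; here the class's rule comes nearer.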